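`CC(=O)[C@H]1[N:1]([CH3:6])[CH2:7]1`

A methyl group, C6, sits on the ring nitrogen N1 of an aziridine, and next to N1 in the same three-membered ring stands C7, a methylene carbon; the third ring atom, bonded to both N1 and C7, bears an acetyl group and one hydrogen: `CC(=O)[C@H]1[N:1]([CH3:6])[CH2:7]1>>CC(=O)[C@H]1[N+:1]([CH2-:6])=[CH:7]1.[H][H]`. In this step, as in every member of its class, a hydrogen-hydrogen bond forms, two carbon-hydrogen bonds break and a carbon-nitrogen single bond becomes a double bond; the members are steps that start from one molecule, all from two public data sets and recomputed here. Of a structure only the changing bonds, and which of them have an atom in common, decide on membership; 7 non-hydrogen atoms is the largest member's size. One neutral molecule starts the step, and two molecules end it. C6 bears three hydrogens, H6 among them, and C7 bears two, H7 among them. The carbonyl carbon of the acetyl group stands two bonds from C7 and three bonds from C6. C6 lies outside the ring, C7 lies in it, and N1 joins them; the two carbons share no bond of their own. C6-H6 breaks on the methyl group, and C7-H7 breaks on the ring. H6-H7 forms, which gives dihydrogen as the second product. The organic product carries a carbon-nitrogen double bond inside the ring, drawn to the carbon that has lost H7, and that carbon now bears one hydrogen. N1 bears a formal positive charge, and C6, now a methylene end, bears a formal negative charge. The two barriers are taken from the minimum at the reactant end of the path; one level serves throughout, B3LYP-D3(BJ)/def2-SVP in the gas phase, for geometries and harmonic frequencies too; in this class one molecule passes through the saddle point. At absolute zero the vibrations still hold energy, the zero-point energy; its change up to the saddle point corrects the electronic barrier. This step's barrier is 83.2 kcal/mol in electronic energy and 77.0 kcal/mol with zero-point energy: a correction of -6.2 kcal/mol. 40 steps counted for the class: a median correction of -6.0 kcal/mol, four in five between -6.4 kcal/mol and -5.3 kcal/mol; this step's correction lies inside that range. An estimate for a further step of the class: its electronic barrier with 6.0 kcal/mol taken off, give or take 0.7 kcal/mol; at least four counted steps in five bear that out. Here: 83.2 kcal/mol less 6.0 kcal/mol leaves 77.2 kcal/mol, against 77.0 kcal/mol computed: 0.2 kcal/mol apart, inside the margin. With the geometries unchanged, a better level, ωB97M-V/def2-TZVP, gives this step an electronic barrier of 91.3 kcal/mol.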